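The bonds that have to be made and broken carry their atom labels in the reaction as drawn, `C[O:3][C@:9](C)(N)[CH2:6][OH:2]>>C[O:3][CH2:6][C@:9](C)(N)[OH:2]`. In this step two carbon-oxygen bonds form and two carbon-oxygen bonds break; the steps of its class, steps that start from one molecule, taken from two public data sets and computed anew, all share this pattern of bonds between the same elements. Of a structure only the changing bonds, and which of them have an atom in common, decide on membership; 9 non-hydrogen atoms is the largest member's size. The reactant is a single open-chain molecule with one stereocentre, C9. That carbon bears a methyl group, an amino group, the methoxy oxygen O3 and the methylene carbon C6. C6 in turn bears the hydroxyl oxygen O2, and O2 bears one hydrogen, while O3 links C9 to a methyl carbon. The two reacting carbons are directly bonded to each other, and each holds one of the two reacting oxygens. At C9, C9-O3 breaks and C9-O2 forms; at C6, C6-O2 breaks and C6-O3 forms. The saddle point holds a ring of four atoms: C9, O3, C6 and O2. The product is new in its two carbon-oxygen bonds: C9 now bears a hydroxyl group alongside its methyl and amino groups, and the methylene carbon C6 now bears a methoxy group. The two barriers are taken from the minimum at the reactant end of the path; one level serves throughout, B3LYP-D3(BJ)/def2-SVP in the gas phase, for geometries and harmonic frequencies too; in this class one molecule passes through the saddle point. The energy that vibrations keep at absolute zero, the zero-point energy, differs between starting point and saddle point: that difference is added to the electronic barrier. In electronic energy the barrier is 68.5 kcal/mol, with zero-point energy 65.1 kcal/mol: this step's correction comes to -3.4 kcal/mol. Among 127 steps of this class the correction runs from -4.2 kcal/mol to -2.8 kcal/mol in four cases of five, with -3.4 kcal/mol as its median; the step told here lies inside that range. Taking 3.4 kcal/mol off the electronic barrier of each of these steps gave the one with zero-point energy to within 0.8 kcal/mol in at least four cases in five: the margin to keep. Applied here the rule yields 65.1 kcal/mol, the calculation 65.1 kcal/mol; that leaves 0.0 kcal/mol, which is inside the margin.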